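Which bonds between the labelled atoms are made and which are lost in `COC(=O)[c:1]1[cH:2][cH:7]oc(=O)[cH:9]1.CO[C:3]#[CH:6]>>COC(=O)[C:1]1=[CH:2][C@H:7]2OC(=O)[C@@H:9]1[CH:6]=[C:3]2OC`?

C9-C6 and C7-C3 are the two bonds that have to be made, and no pair of bonded atoms comes apart. As drawn, from left to right, this step is a Diels-Alder reaction of a 2-pyrone with an alkyne.

The left side holds two molecules. The pyrone `COC(=O)c1ccoc(=O)c1` is a six-membered ring of five carbons and one oxygen, with a ring carbonyl group and a methyl ester group. The alkyne `C#COC` has a methoxy group at one end and a hydrogen at the other.

In the pyrone, C9 carries one hydrogen and is joined to the ring carbonyl carbon and to C1. C1 carries the methyl ester group, C2 carries one hydrogen, and C7 carries one hydrogen and is joined to the ring oxygen. In the alkyne, C3 carries the methoxy group and C6 carries the hydrogen. The new bonds therefore join C9 to the hydrogen end of the alkyne and C7 to its methoxy end.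

The right side is the single bicyclic molecule `COC(=O)[C:1]1=[CH:2][C@H:7]2OC(=O)[C@@H:9]1[CH:6]=[C:3]2OC`. Its bridgeheads, C7 and C9, are linked by three bridges of two atoms each: C2 and C1, C3 and C6, and the ring oxygen with the carbonyl carbon. C1-C2 rises to a double bond. C9-C1 drops to a single bond, and C2-C7 drops to a single bond. C6-C3, a triple bond on the left, is a double bond on the right. C7 and C9 are drawn as stereocentres, each with one hydrogen.

A reaction energy is the difference between the separate, relaxed molecules of the two sides; all energies are electronic energies in the gas phase; the two levels differ in how the energy is computed, not in the structures: the geometries are those of B3LYP-D3(BJ)/def2-SVP. This step's reaction energy reads -46.1 kcal/mol at M06-2X/def2-TZVP and -51.3 kcal/mol at ωB97M-V/def2-TZVP: the reaction energy shifts by -5.2 kcal/mol. Within the class, over 389 counted steps, shifts run from -5.9 kcal/mol to -4.3 kcal/mol in eight cases of ten, with a median of -4.9 kcal/mol; among those counted, this step lies inside that span. As to a further step of the class, the reaction energy at ωB97M-V/def2-TZVP is estimated as the one at M06-2X/def2-TZVP less 4.9 kcal/mol, with a margin of 1.0 kcal/mol, as far as that span reaches from the median; it is the shift's spread that the margin measures: how near either level comes to the true value is another matter. Applied to this step, the rule turns -46.1 kcal/mol into -51.0 kcal/mol (less 4.9 kcal/mol); at ωB97M-V/def2-TZVP the calculation gives -51.3 kcal/mol, a gap of 0.3 kcal/mol, inside the margin.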